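The two molecules are `CC(=O)[CH:3]=[N+:7]=[N-:1]` and `C/[CH:6]=[CH:5]/C=O`. In the first, C3 carries one hydrogen and an acetyl group and is joined to N7, which bears a formal positive charge; N7 is joined in turn to the terminal N1, which bears a formal negative charge. In the second, C6 carries a methyl group and C5 carries a formyl group, and the two substituents stand trans across the double bond.

Which bonds must change to reach `CC(=O)[C@H:3]1[N:7]=[N:1][C@H:5](C=O)[C@H:6]1C`? C3-C6 forms and N1-C5 forms. C3-N7 drops to a single bond, and C6-C5 drops to a single bond. The formal charges on the two nitrogen atoms are gone in the product, whose ring has five members and carries the acetyl, methyl and formyl groups on three neighbouring carbon atoms.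

What shape does the saddle point take? There the reacting atoms C3, N7, N1, C5 and C6 form a ring of five atoms. The saddle point and the minima on both sides were optimised at B3LYP-D3(BJ)/def2-SVP, and every other level named below is a single point on those structures.

How high is the barrier, and what does the ring closure return? Before any number, the convention: energies are given in electronic energy at B3LYP-D3(BJ)/def2-SVP in the gas phase, unless something else is named, and a barrier is counted from the separated molecules. For the climb the calculation finds a 12.5 kcal/mol barrier in electronic energy above the separated molecules at B3LYP-D3(BJ)/def2-SVP in the gas phase. Across the whole step it comes to a -18.5 kcal/mol reaction energy in electronic energy between the separate, relaxed molecules of the two sides at B3LYP-D3(BJ)/def2-SVP in the gas phase.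

What does the same step look like at the level without the added term in its name? Here going from B3LYP-D3(BJ)/def2-SVP to B3LYP/def2-SVP//B3LYP-D3(BJ)/def2-SVP, in electronic energy in the gas phase, raises the barrier, counted from the separated molecules, by 8.8 kcal/mol. The climb is then a 21.3 kcal/mol barrier in electronic energy above the separated molecules at B3LYP/def2-SVP//B3LYP-D3(BJ)/def2-SVP in the gas phase, and the step as a whole has a -10.8 kcal/mol reaction energy in electronic energy between the separate, relaxed molecules of the two sides at B3LYP/def2-SVP//B3LYP-D3(BJ)/def2-SVP in the gas phase.

What do the two levels of the next family give? With the basis set of the geometry, the single points yield an 11.4 kcal/mol barrier in electronic energy above the separated molecules at PBE0-D3(BJ)/def2-SVP//B3LYP-D3(BJ)/def2-SVP in the gas phase, beside a -26.8 kcal/mol reaction energy in electronic energy between the separate, relaxed molecules of the two sides at PBE0-D3(BJ)/def2-SVP//B3LYP-D3(BJ)/def2-SVP in the gas phase. With the other basis set, going from B3LYP-D3(BJ)/def2-SVP to PBE0-D3(BJ)/def2-TZVP//B3LYP-D3(BJ)/def2-SVP, in electronic energy in the gas phase, raises the barrier, counted from the separated molecules, by 2.1 kcal/mol.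

Two levels remain. For one of them, going from B3LYP-D3(BJ)/def2-SVP to ωB97M-V/def2-TZVP//B3LYP-D3(BJ)/def2-SVP, in electronic energy in the gas phase, raises the barrier, counted from the separated molecules, by 3.8 kcal/mol. For the other, the computed value is an 18.0 kcal/mol barrier in electronic energy above the separated molecules at M06-2X/def2-TZVP//B3LYP-D3(BJ)/def2-SVP in the gas phase.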